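Look at the reaction as drawn, and start with the groups on and beside the reacting atoms: `O=c1o[cH:7][c:5](C(F)(F)F)[cH:8][cH:3]1.CCOC(=O)[C:4]#[CH:6]>>CCOC(=O)[C:4]1=[CH:6][C@H:3]2C(=O)O[C@@H:7]1[C:5](C(F)(F)F)=[CH:8]2`. As drawn, from left to right, this step is a Diels-Alder reaction of a 2-pyrone with an alkyne. What sits at the reacting carbons of the pyrone? C3 carries one hydrogen and is bonded to the lactone carbonyl carbon, and C7 carries one hydrogen and is bonded to the ring oxygen. You find the trifluoromethyl group on C5, the neighbour of C7, and a hydrogen on C8, which lies between C5 and C3. And the alkyne? Its two carbons differ: C4 bears the ethyl ester group, and C6 is the terminal carbon with its hydrogen. Which end meets which? C3-C6 forms at one end of the pyrone's reacting span, and C7-C4 forms at the other. What becomes of the bonds in between? Write the pyrone with alternating double bonds, and you see C3-C8 and C5-C7 each drop to a single bond, while C8-C5 rises to a double bond. C6-C4, a triple bond in the alkyne, drops to a double bond. What do you have in the product? You have a bicyclic lactone with C3 and C7 as bridgeheads, both drawn as stereocentres. Three bridges of two atoms join them: the lactone carbonyl carbon with the ring oxygen, C8 with C5, and C6 with C4. Now look at C7: its neighbours are the ring oxygen, C5 with the trifluoromethyl group, and C4 with the ester group. Nothing was optimised in a solvent model: the gas-phase geometries are kept, and the energy in such a model is computed on them as they are; as its zero a barrier has the separated molecules; one level serves throughout, B3LYP-D3(BJ)/def2-SVP, and the energies are electronic. This step has a barrier of 14.6 kcal/mol in the gas phase and one of 15.3 kcal/mol in a conductor-like polarizable continuum model of acetonitrile; the shift with the change of medium is +0.7 kcal/mol. In the class as counted, 389 steps, eight of ten shifts lie from +0.4 kcal/mol to +2.2 kcal/mol, around a median of +1.3 kcal/mol; this step, itself counted, lies within that span. With a further step of the class in view, the class's rule gives that step's barrier in the conductor-like model of acetonitrile as the one in the gas phase plus 1.3 kcal/mol; the margin on that is 0.9 kcal/mol, the farthest that the span runs from its median; no error of a continuum model is in that margin, only the spread of the shift; at 0.9 kcal/mol the margin is over half of the median's 1.3 kcal/mol: the rule says which way the barrier shifts rather than how far. This step's barrier by the rule is 14.6 kcal/mol plus 1.3 kcal/mol, which is 15.9 kcal/mol, and the calculation in the conductor-like model of acetonitrile has 15.3 kcal/mol, and that leaves 0.6 kcal/mol, inside the margin; had nothing been added, 0.7 kcal/mol would lie between the two.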